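`CO[C@@H:4]1[CH2:6][C:3](C(F)(F)F)=[N:1]1>>CO/[CH:4]=[N:1]\[C:3](C(F)(F)F)=[CH2:6]`

`CC[C@H:4]1[CH2:6][C:3](C(F)(F)F)=[N:1]1>>CC/[CH:4]=[N:1]\[C:3](C(F)(F)F)=[CH2:6]`

Each of the two reactions drawn here, read from left to right, is a four-electron ring opening of a 1-azetine.

The single change between the two structures is the group on C4: the methoxy member has a methoxy group there, bonded through its oxygen, and the ethyl member has an ethyl group, bonded through carbon. The ring and its other substituents are shared. Each reactant is a four-membered ring of one nitrogen and three carbons, with one double bond in the ring. Going round from the nitrogen: N1 is double-bonded to C3; C3 bears a trifluoromethyl group; C6 is a methylene; C4 bears one hydrogen and the varied group, and is bonded back to N1.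

In both members, C6-C4 breaks, and no new bond forms between atoms as drawn. C6-C3 rises to a double bond, N1-C4 rises to a double bond, and C3-N1 drops to a single bond. The varied group stands directly on C4, an atom of the breaking bond. Each product is an open chain running C4, N1, C3, C6, with a terminal methylene at C6 and the trifluoromethyl group still on C3. The methoxy member's product keeps its methoxy group on C4, and the ethyl member's product keeps its ethyl group there.

Which barrier is the lower is said only for gaps over 1.0 kcal/mol; the numbers compared are electronic energies in the gas phase; the zero of both barriers is the reactant at its lowest located minimum; one set of geometries, from B3LYP-D3(BJ)/def2-SVP, serves both levels.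

The barriers at B3LYP-D3(BJ)/def2-SVP are 33.8 kcal/mol for the methoxy member and 37.7 kcal/mol for the ethyl member, a gap of 3.9 kcal/mol with the methoxy member as the lower.

At B3LYP-D3(BJ)/def2-TZVP, the methoxy member has a barrier of 34.0 kcal/mol and the ethyl member one of 36.7 kcal/mol; between the two lies a gap of 2.7 kcal/mol, the methoxy member being the lower.

With the change of level the methoxy member's barrier moves by +0.2 kcal/mol and the ethyl member's by -1.0 kcal/mol; taken as the ethyl member's barrier less the methoxy member's, the gap is +3.9 kcal/mol at B3LYP-D3(BJ)/def2-SVP and +2.7 kcal/mol at B3LYP-D3(BJ)/def2-TZVP, a move of 1.2 kcal/mol.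

Across 399 counted pairs of 336 reactions in this class, barriers move by 1.3 kcal/mol in the median, gaps by 0.3 kcal/mol, each taken without its sign; in eight of ten pairs the gap moves by 1.0 kcal/mol at most; 266 of the pairs have a gap that is called at B3LYP-D3(BJ)/def2-SVP: at B3LYP-D3(BJ)/def2-TZVP the order is kept in 243 of these, turned round in none and too close to call in 23; this pair is among those counted.

If a further pair of this class is in question, what the gap is at B3LYP-D3(BJ)/def2-SVP serves as the estimate at B3LYP-D3(BJ)/def2-TZVP, and eight of ten stay within 1.0 kcal/mol of that; the barriers themselves move at least twice as far: 1.3 kcal/mol in the median against 0.3 kcal/mol; these numbers are on the change of level alone, not on how true either level is.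

For this pair the gap's move is 1.2 kcal/mol: beyond the 1.0 kcal/mol that covers eight cases of ten; the pair's order holds: the methoxy member has the lower barrier at B3LYP-D3(BJ)/def2-SVP and at B3LYP-D3(BJ)/def2-TZVP.

How often such an estimate holds was counted on some computed cases of the class; for further cases it may hold less often.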